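`c1([O:8][c:1]2ccc(C)[cH:5][c:10]2-[c:6]2[c:7]([CH3:3])cn[n:2]2[CH3:4])c(C#N)cc(S(=O)(=O)Nc2sncn2)cc1`

The groups around the axis belong to two rings, a benzene ring and a five-membered ring with two adjacent nitrogens, joined at C10-C6 in `c1([O:8][c:1]2ccc(C)[cH:5][c:10]2-[c:6]2[c:7]([CH3:3])cn[n:2]2[CH3:4])c(C#N)cc(S(=O)(=O)Nc2sncn2)cc1`. Of the four atoms beside the axis, C1 bears an ether oxygen, C5 bears a hydrogen, C7 bears a methyl group and N2 bears a methyl group. A further methyl group sits on the benzene ring, one atom beyond C5. The ether oxygen O8 leads to a second benzene ring, which carries a nitrile beside the oxygen-bearing carbon and a sulfonyl group opposite that carbon; the sulfonyl group's nitrogen links to a five-membered ring of sulfur, two nitrogens and two carbons. The step is the passage of two linked aromatic rings through a common plane. In this step the two rings joined at C10-C6 swing against each other, and the ether arm on C1 travels with its ring. In the flat form C1 lines up with N2, and C5 with C7. A neural network potential named OrbMol v2 supplied the structures and energies. The drawing leaves several matters open. How near does O8 come to the methyl group on N2? Does the bond C10-C6 stretch, and does the angle at C6 open? What does the passage cost in energy? At the top the twist about C10-C6 comes to 1°; it is about 55° at the outset and about 60° at the finish. At the top the dihedral angle C1-C10-C6-C7 comes to -179°. C10-C6 goes from 1.47 Å at the outset to 1.49 Å at the top and to 1.47 Å at the finish. The angle C10-C6-C7 is 129° at the outset, 126° at the top and 128° at the finish. The potential imitates ωB97M-V with def2-TZVPD. The contacts are labelled as follows: H4 belongs to the methyl group on N2, H3 to the methyl group on C7, and H5 sits on C5. Where C1 passes N2, the nearest approach is O8···H4 at 2.29 Å. At the top, where C5 meets C7, H5···H3 is down to 1.99 Å. The energies complete the account. Counting starts at the first minimum, in gas-phase electronic energy. The molecule makes a climb of 14.6 kcal/mol to the saddle point. The barrier belongs to a single initial conformer. The end lies at 0.6 kcal/mol against the start, which counts as level. Only this passage was computed, not the one that brings C1 past C7.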